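Read as drawn, the reaction `C[c:7]1oc(=O)[cH:8][cH:4][cH:1]1.FC(F)(F)[C:3]#[CH:5]>>C[C@:7]12OC(=O)[C@H:8]([CH:4]=[CH:1]1)[C:3](C(F)(F)F)=[CH:5]2` places a methyl group on C7 and a trifluoromethyl group on C3. In `C[c:7]1[cH:1][cH:4][cH:8]c(=O)o1`, C7 is bonded to the ring oxygen as well, and C8 stands next to the carbonyl carbon of the ring ester. C5, the other alkyne carbon of `[CH:5]#[C:3]C(F)(F)F`, bears a hydrogen, as does C8. Two bonds form, C8-C3 and C7-C5. The step drawn here, read from left to right, is a Diels-Alder reaction of a 2-pyrone with an alkyne.

The forecaster reasoned that the ring oxygen would donate into C7 and that the carbonyl group would withdraw from C8. It mistook C7 for the nucleophilic end of the ring, which in this pyrone is C8, and expected C5 to be the electrophilic carbon of the alkyne. On this reading C7-C5 should form ahead of C8-C3. The forecaster reasoned that both bonds would still form in a single pass over one saddle point. The forecaster argued that the ring would give up stabilisation on the way to the bicyclic adduct and that an alkyne would be a poorer dienophile than an alkene; it concluded that both would add to the barrier. The forecaster pictured a transition state midway in geometry between the two ends.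

Now to the calculation. For all that comes next, energies are given in electronic energy at B3LYP-D3(BJ)/def2-SVP in the gas phase, unless something else is named, and a barrier is counted from the complex of the two partners. Likewise, bond orders are Wiberg bond orders in the IAO basis. The atoms to watch along the path are C8, C3, C7 and C5. Read at these atoms, at 4% of the stretch of the path in which the bonds change the electronic energy at B3LYP-D3(BJ)/def2-SVP in the gas phase is 15.4 kcal/mol above the complex of the two partners, with C8-C3 at 2.64 Å (bond order 0.06), C7-C5 at 2.61 Å (0.06).

Where does the transition state lie? The transition state comes at 41% of the stretch of the path in which the bonds change. As to position, the blind forecast that the transition state would be central does not hold: judged by how far the bond changes have come at the transition state, 32% on average (under 40% early, over 60% late), the transition state is early; the per cent of the stretch says where it lies on the way, which is another measure.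

How high is that saddle point? The calculation gives a barrier of 26.8 kcal/mol in electronic energy above the complex of the two partners at ωB97M-V/def2-TZVP//B3LYP-D3(BJ)/def2-SVP in the gas phase. Beside it stands a barrier of 24.7 kcal/mol in electronic energy above the complex of the two partners at B3LYP-D3(BJ)/def2-SVP in the gas phase. The blind forecast of 25.0 kcal/mol for the barrier in electronic energy above the complex of the two partners at B3LYP-D3(BJ)/def2-SVP in the gas phase came out 0.3 kcal/mol too high, which counts as a hit.

Do C7-C5 and C8-C3 change one after the other, or over the same stretch? The blind forecast that C7-C5 would change before C8-C3 along the path does not hold: along the path C7-C5 and C8-C3 change together. At the transition state, C7-C5 and C8-C3 are about equally far along. C7-C5 is half changed at 53% of the stretch of the path in which the bonds change, and C8-C3 is half changed at 54% of that stretch.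

The same four atoms, C8, C3, C7 and C5, are the ones to read at the next point: at 50% of the stretch of the path in which the bonds change the electronic energy at B3LYP-D3(BJ)/def2-SVP in the gas phase is 23.3 kcal/mol above the complex of the two partners, with C8-C3 at 2.14 Å (bond order 0.44), C7-C5 at 2.14 Å (0.45). At 50% of that stretch the path is not yet at its end: the energy there lies 57.1 kcal/mol above the minimum at the product end of the path. The step has a -33.8 kcal/mol reaction energy in electronic energy between the minima at the two ends of the path at B3LYP-D3(BJ)/def2-SVP in the gas phase.

In how many stages does the path run? The blind forecast that the path would run in one stage holds: the path runs in one stage.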